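`c12ccccc1c(cc([S:5]([C@H:7]1[CH2:2][CH2:3][C@H:1]([NH2:4])[CH2:8][CH2:6]1)(=O)=O)c2O)O`

On both sides of this step the amino group stays on C1, the sulfonyl group stays on C7, and the naphthalene with its hydroxyl groups stays bonded to S5. One drawing serves for start and end: `c12ccccc1c(cc([S:5]([C@H:7]1[CH2:2][CH2:3][C@H:1]([NH2:4])[CH2:8][CH2:6]1)(=O)=O)c2O)O`

No bond forms or breaks: this is a cyclohexane ring moving out of its chair. What moves is the ring itself, the path C1-C3-C2-C7-C6-C8 with C8 bonded back to C1, and C1 and C7 face each other across it. The chair is the one in which N4 on C1 is equatorial and S5 on C7 is equatorial. Behind geometries and energies stands OrbMol v2, which is a neural network potential. A forecaster saw only this drawing and the motion.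

The forecaster began with both groups sitting equatorial in a trans arrangement, judged the start a deep, relaxed minimum with no axial strain to release, and took plain cyclohexane as the guide, with small corrections. It placed the barrier at the half-chair-like passage, where several ring torsions eclipsed at once and some angles opened. The amino group seemed to add almost nothing, and the aryl sulfonyl group, free to rotate about C7-S5 and stay pseudo-equatorial, seemed to add only a little. For the end it pictured a twist-boat holding both groups roughly pseudo-equatorial, with the familiar cost of partial eclipsing and little extra crowding. The amino group could not reach across the ring to the sulfone oxygens, and the forecaster therefore allowed for no new hydrogen bond in the product. The contact between the neighbouring hydroxyl group and a sulfone oxygen it judged present throughout, cancelling out of the difference.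

The calculation then took the same ring along the same path. A chair stands at the start and a boat-like form at the end. What does the climb cost? Barriers start from the first minimum, in gas-phase electronic energy, save where noted. The passage out of the chair carries a 10.3 kcal/mol barrier in electronic energy. The barrier belongs to one initial conformer. Adding thermal terms gives a free energy barrier of 10.7 kcal/mol at 298 K (low modes treated after Grimme). On the barrier in electronic energy the forecaster named 10.8 kcal/mol, which is 0.5 kcal/mol too high.

Where does the step end? The step ends 6.8 kcal/mol above its start in electronic energy. In free energy at 298 K the end lies at 7.1 kcal/mol against the start. For end minus start in electronic energy the forecast was 5.8 kcal/mol, 1.0 kcal/mol too low. The same profile lists 3.5 kcal/mol in electronic energy for the reverse step.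

How far does the ring pucker along the way? The ring's puckering amplitude is 0.57 Å in the chair, 0.58 Å in the transition structure and 0.72 Å in the boat-like form. The potential aims to copy ωB97M-V in def2-TZVPD. For planning, keep the chair drawn here as your reference point. This is the first leg of a ring inversion; the way on to the other chair was not computed.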